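In the reactant `N/[CH:3]=[C:4](\O)[NH:8][C:9](=O)O` the carbon C3 carries one hydrogen and an amino group and is drawn with a double bond to C4. C4 bears a hydroxyl group and is singly bonded to the nitrogen N8, which has one hydrogen. N8 in turn holds C9, the carbon of a carboxyl group. In the product `[H]/[N:8]=[C:4](\O)[CH:3](N)[C:9](=O)O` the same carboxyl carbon sits on C3, and N8 keeps only its hydrogen and C4 as neighbours. Reading the two drawings side by side gives the list of changes. C9-C3 forms. N8-C9 breaks. N8-C4 rises to a double bond, and C4-C3 drops to a single bond. The carboxyl group thus moves from one end of the chain N8, C4, C3 to the other, and the reacting atoms form a ring of four atoms at the transition state.

From the structures alone, the forecaster reasoned that C3 should act as a strong nucleophile and that C9 should act as the electrophile. The forecaster pictured the carbonyl oxygen on C9 taking up negative charge during the attack. It therefore expected the new bond to C3 to be built up while the bond from N8 was still in place, and it expected the nitrogen to let go only afterwards. The path should then run in two stages, formation followed by cleavage. The forecaster thought that the four-membered arrangement, the loss of conjugation and the weakness of the unassisted carboxyl carbon would set the barrier. The saddle point was expected to sit midway along the path.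

Two conventions are needed to follow the path: the level is B3LYP-D3(BJ)/def2-SVP in the gas phase and the energies are given in electronic energy, unless something else is named; a barrier is counted from the minimum at the reactant end of the path, and by bond order is meant the Wiberg bond order in the IAO basis. The thing to look at near the reactant end is the distance from C9 to its two partners: 25% into the stretch of the path in which the bonds change, the electronic energy at B3LYP-D3(BJ)/def2-SVP in the gas phase stands at 34.9 kcal/mol above the minimum at the reactant end of the path; C9-C3 is 2.34 Å long (bond order 0.08), N8-C9 is 1.43 Å long (0.99). The next question is how high the path goes. At its top the calculation finds a 54.2 kcal/mol barrier in electronic energy above the minimum at the reactant end of the path at B3LYP-D3(BJ)/def2-SVP in the gas phase. A single-point energy on the same geometry yields a 51.3 kcal/mol barrier in electronic energy above the minimum at the reactant end of the path at ωB97M-V/def2-TZVP//B3LYP-D3(BJ)/def2-SVP in the gas phase. Regarding this height, the blind forecast of 36.0 kcal/mol for the barrier in electronic energy above the minimum at the reactant end of the path at B3LYP-D3(BJ)/def2-SVP in the gas phase was 18.2 kcal/mol too low. Where does this top lie? The blind forecast that the transition state would be central holds: judged by how far the bond changes have come, the transition state is central. What remains to inspect is the product end, where C9 has exchanged its partners: 98% into the stretch of the path in which the bonds change, the electronic energy at B3LYP-D3(BJ)/def2-SVP in the gas phase stands at 15.5 kcal/mol above the minimum at the reactant end of the path; C9-C3 is 1.60 Å long (bond order 0.88), N8-C9 is 2.24 Å long (0.07). On the profile between these points, the blind forecast that the path would run in two stages does not hold: the path has a single stage. As for the sequence of the two bonds to C9, the forecast that C9-C3 would change before N8-C9 along the path stays open: the calculation does not settle it.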